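A: Here is the chain as drawn: `C=[C:8]=[N:7]/[C:5](N)=[CH:2]/C`. C8 is the middle carbon of a cumulated unit, with a terminal methylene group on one side and N7 on the other. N7 is joined to C5, and C5 carries an amino group and is doubly bonded to C2. C2 bears one hydrogen and a methyl group.

B: And the product?

A: `C=[C:8]1[N:7]=[C:5](N)[CH:2]1C`. A ring of four atoms as drawn, made up of C2, C5, N7 and C8. The methylene group stays outside the ring on C8, the amino group stays on C5, the methyl group stays on C2.

B: Then one new bond is needed. Which one?

A: C2-C8 forms. The other changes can be read off the drawings too. C5-C2 drops to a single bond. C5-N7 rises to a double bond. N7-C8 drops to a single bond.

B: So the reacting atoms form a ring of four atoms at the transition state. What is open for me: how high is the barrier, where on the path does the transition state lie, and how far apart are C2 and C8 along the way?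

A: We need conventions for that. On the energies, barriers are counted from the minimum at the reactant end of the path; unless something else is named they are given in electronic energy, in the gas phase, at B3LYP-D3(BJ)/def2-SVP. On the bonding, by bond order is meant the Wiberg bond order in the IAO basis, by charge the IAO charge.

B: Start at the reactant end of the stretch. Where do the two carbon atoms stand there?

A: Looking at the gap between the ends of the chain, at 2% of the stretch of the path in which the bonds change the electronic energy at B3LYP-D3(BJ)/def2-SVP in the gas phase is 17.7 kcal/mol above the minimum at the reactant end of the path, with C2-C8 at 2.45 Å (bond order 0.12).

B: Next I want a look at the same pair of atoms in the region of the top. Where is the top, though?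

A: In the calculation, the transition state lies at 40% of the stretch of the path in which the bonds change.

B: Does the calculation grade that position?

A: It does: judged by how far the bond changes have come, the transition state is central.

B: And where does the new bond pass the midpoint of its own change?

A: C2-C8 reaches half of its change at 45% of the stretch of the path in which the bonds change.

B: Now a point just beyond that. What does the carbon-carbon contact look like there?

A: For the closing ring, at 49% of the stretch of the path in which the bonds change the electronic energy at B3LYP-D3(BJ)/def2-SVP in the gas phase is 27.4 kcal/mol above the minimum at the reactant end of the path, with C2-C8 at 2.07 Å (bond order 0.57).

B: Is there any resting place on the way, or does it all go through in one sweep?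

A: Computed along the whole route, the path has a single stage.

B: Then the remaining question is the height of the saddle point itself.

A: The path's own level yields a 28.2 kcal/mol barrier in electronic energy above the minimum at the reactant end of the path at B3LYP-D3(BJ)/def2-SVP in the gas phase.

B: And with the second functional on the same geometries?

A: That calculation gives a 27.2 kcal/mol barrier in electronic energy above the minimum at the reactant end of the path at ωB97M-V/def2-TZVP//B3LYP-D3(BJ)/def2-SVP in the gas phase.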